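Notes on one step, for later use. The pyrone `COC(=O)[c:6]1c(=O)o[cH:3][cH:1][cH:8]1` has a methyl ester on C6, and one ring neighbour of C6 is the lactone carbonyl carbon; C3, at the other end of the reacting stretch, carries the ring oxygen and a hydrogen. The alkene `C/[CH:2]=[CH:7]/C=O` has a methyl group on C2 and an aldehyde group on C7, trans across C2-C7 as drawn. Product side: `COC(=O)[C@:6]12C(=O)O[C@H:3]([CH:1]=[CH:8]1)[C@@H:7](C=O)[C@@H:2]2C`. As drawn, from left to right, this step is a Diels-Alder reaction of a 2-pyrone with an alkene.

The pyrone is a six-membered ring of five carbons and one oxygen. Two bonds form: C6-C2 joins the ester-bearing ring carbon to the methyl-bearing alkene carbon, and C3-C7 joins the oxygen-bearing ring carbon to the aldehyde-bearing one. As drawn, no bond breaks. C2-C7 drops to a single bond. In the ring, C6-C8 drops to a single bond and C1-C3 drops to a single bond, while C8-C1 rises to a double bond, the one carbon-carbon double bond of the product. On the product side, C6 holds the ester carbon, the lactone carbonyl carbon, C8 and C2, with no hydrogen. C3 holds the ring oxygen, C1, C7 and its hydrogen. C2 holds its methyl group, a hydrogen, C6 and C7; C7 holds its aldehyde group, a hydrogen, C2 and C3. C6 and C3 are the bridgeheads of a bicyclic skeleton with three two-atom bridges: C8 and C1, C2 and C7, and the lactone carbonyl carbon with the ring oxygen. The drawing fixes the configuration at C6, C3, C2 and C7.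

The geometries come from B3LYP-D3(BJ)/def2-SVP and stay the same at both levels; a reaction energy is the difference between the separate, relaxed molecules of the two sides; the energies are electronic, in the gas phase. From M06-2X/def2-TZVP to ωB97M-V/def2-TZVP this step's reaction energy goes from -22.4 kcal/mol to -27.0 kcal/mol, a shift of -4.6 kcal/mol. Within the class, over 317 counted steps, shifts run from -4.7 kcal/mol to -3.5 kcal/mol in eight cases of ten, with a median of -4.1 kcal/mol; this step is among those counted and lies inside that span. With a further step of this class in hand, take 4.1 kcal/mol off its reaction energy at M06-2X/def2-TZVP to estimate the one at ωB97M-V/def2-TZVP, give or take 0.6 kcal/mol, as far as that span reaches from the median; such a margin covers the move from one level to the other and says nothing of the error left at the second. Applied to this step, the rule turns -22.4 kcal/mol into -26.5 kcal/mol (less 4.1 kcal/mol), against -27.0 kcal/mol at ωB97M-V/def2-TZVP; the two values lie 0.5 kcal/mol apart, inside the margin.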